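`C[N+:3](=[CH2:1])[CH2-:7].FC(F)(F)C[C:8]#[CH:6]`

Notes on this step, for later. The ring to keep in view has five atoms: C1, N3, C7, C8 and C6. Three of them, C1, N3 and C7, come from one partner, and the other two, C6 and C8, come from the other. The reaction as drawn: `C[N+:3](=[CH2:1])[CH2-:7].FC(F)(F)C[C:8]#[CH:6]>>C[N:3]1[CH2:1][CH:6]=[C:8](CC(F)(F)F)[CH2:7]1`. As drawn, from left to right, this step is a 1,3-dipolar cycloaddition of an azomethine ylide to an alkyne.

Reading the left side first: `[CH2:1]=[N+:3]([CH2-:7])C` has a methyl group on N3, which carries the formal positive charge. C1 is a methylene end drawn double to N3, and C7 is a methylene end drawn single to N3, with the formal negative charge on it. Its partner `[CH:6]#[C:8]CC(F)(F)F` is a terminal alkyne: C6 carries the hydrogen, and C8 carries a methylene that bears the trifluoromethyl group. On the right, `C[N:3]1[CH2:1][CH:6]=[C:8](CC(F)(F)F)[CH2:7]1` is a five-membered ring in which N3 is neutral and keeps its methyl group, and C6 and C8 are joined by a double bond.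

From the drawing, two bonds form: C1-C6 and C7-C8. C6 and C8 each take one new bond, and the methylene ends C1 and C7 sit at the other ends of these. C1-N3 drops to a single bond. C6-C8 is drawn triple on the left and double on the right.

For the numbers in these notes, the level is B3LYP-D3(BJ)/def2-SVP in the gas phase, the energies are given in electronic energy and a barrier is counted from the complex of the two partners, unless something else is named. Also, by bond order is meant the Wiberg bond order in the IAO basis.

Where does the transition state lie? The transition state is reached at 22% of the stretch of the path in which the bonds change. Now C1-C6 and C7-C8: once 22% of the stretch of the path in which the bonds change lies behind, the electronic energy at B3LYP-D3(BJ)/def2-SVP in the gas phase has come to 1.7 kcal/mol above the complex of the two partners; C1-C6 measures 2.55 Å (bond order 0.19), C7-C8 measures 2.57 Å (0.17).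

How high is the barrier? The calculation finds a 1.7 kcal/mol barrier in electronic energy above the complex of the two partners at B3LYP-D3(BJ)/def2-SVP in the gas phase. Right beside it stands a 2.7 kcal/mol barrier in electronic energy above the complex of the two partners at ωB97M-V/def2-TZVP//B3LYP-D3(BJ)/def2-SVP in the gas phase.

How far have the two forming bonds got at that saddle point, going by bond order? At the transition state the two forming bonds stand, on average, at 15% of their change in bond order; under 40% counts as early and over 60% as late, so it is early; the per cent of the stretch measures something else, the place on the way. Which of C1-C6 and C7-C8 has come further there? C1-C6 and C7-C8 are about equally far along at the transition state.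

Do the two change together along the path, or one after the other? Along the path C1-C6 and C7-C8 change together. Bond by bond, C1-C6 is half changed at 49% of the stretch of the path in which the bonds change, and C7-C8 is half changed at 51% of that stretch. The path runs in one stage.

Back to C1-C6 and C7-C8 once more: once 97% of the stretch of the path in which the bonds change lies behind, the electronic energy at B3LYP-D3(BJ)/def2-SVP in the gas phase has come to 64.6 kcal/mol below the complex of the two partners; C1-C6 measures 1.60 Å (bond order 0.97), C7-C8 measures 1.61 Å (0.95). The point at 97% of that stretch is not the path's end: its energy stands 17.3 kcal/mol above the minimum at the product end of the path. The step has a reaction energy that comes to -81.9 kcal/mol in electronic energy between the minima at the two ends of the path at B3LYP-D3(BJ)/def2-SVP in the gas phase.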